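The step is `[Rh+2:5]<-1<-2<-3<-4(<-[n:1]5c(c(nc6c(ncnc56)O)-c5ccc([N+]([O-])=O)cc5)-c5[cH:4]cccc5)(<-[c]5([c-]4([c]3([c]2([c]51C)C)C)C)C)[O:6]C(=[O:3])C>>[Rh+2:5]<-1<-2<-3<-4<-5([c:4]6ccccc6-c6c(nc7c(O)ncnc7[n:1]56)-c5ccc([N+]([O-])=O)cc5)(<-[O:6]=C([OH:3])C)<-[c-]5([c]4(C)[c]1([c]3(C)[c]52C)C)C`. In the drawing Rh5-C4 and H4-O3 form while C4-H4 breaks. What happens here is a carbon-hydrogen cleavage at rhodium in which a bound carboxylate takes the hydrogen. In the starting complex Rh5 holds pentamethylcyclopentadienyl and acetate. Rh5 also holds N1, and the aryl ring bearing C4 hangs on the carbon beside N1; O6 ties the acetate to the metal and O3 is its carbonyl oxygen. A neural network potential named OrbMol v2 yielded geometries and energies. The blind forecast saw the drawing, the kind of step and a note on the starting form, and no number.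

The forecaster read Rh5 as a cationic, electron-poor centre whose methylated ring donated strongly and crowded one face, and judged the sites held by N1 and O6 suited to a six-membered concerted step in which O3 swung towards H4 while C4 approached Rh5, closing a five-membered metallacycle through N1. It was reasoned that N1 belonged to an electron-poor fused heteroaromatic system and held the metal only moderately, which kept Rh5 electrophilic, while the nitrophenyl neighbour and the twist needed to bring the aryl ring into line with the chelate added some strain. The forecaster noted that no strong acidifying group stood by C4, but that the cationic metal polarised the bond well, and a well-relaxed start with a possible stabilising contact between the arene hydrogen and acetate pointed to a moderate barrier. The end was judged slightly uphill, as a strong metal-carboxylate bond and a carbon-hydrogen bond gave way to a metal-aryl bond, an oxygen-hydrogen bond and a weaker carbonyl hold on neutral acetic acid, with chelation offsetting most of the cost. The saddle point was pictured as fairly late, a shared proton, with Rh5-C4 only slightly longer than a finished bond and C4-H4 well stretched.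

OrbMol v2 approximates ωB97M-V/def2-TZVPD, and a small network trained at this level on similar steps corrected the electronic energies. The whole is a cation with one charge, treated without a counterion. Numbers mean gas-phase electronic energy, measured from the starting minimum. The computation finds a barrier that comes to 9.9 kcal/mol. One initial conformer underlies the barrier. For the barrier the forecast came to 15.0 kcal/mol, 5.1 kcal/mol too high. The end lies 2.8 kcal/mol below the start. For the end minus the start the forecast was 3.0 kcal/mol, 5.8 kcal/mol too high. The electronic energies contain no zero-point energy, and a hydrogen moves in this step. Opening the carboxylate chelate comes before this step and is not in the barrier.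

At the top Rh5-C4 comes to 2.24 Å; it is 2.68 Å at the outset and 2.04 Å at the finish. The guess of 2.20 Å for Rh5-C4 in the transition state ended up 0.04 Å too short. C4-H4 is 1.09 Å at the outset and 1.35 Å at the top. The forecast of 1.36 Å for C4-H4 at the saddle point lay 0.01 Å too long. At the top H4-O3 is 1.30 Å, at the finish 0.98 Å. At the top Rh5-O6 comes to 2.10 Å; it is 2.04 Å at the outset and 2.18 Å at the finish. The angle C4-H4-O3 measures 164° at the top. At the top the angle N1-Rh5-C4 is 76°, at the finish 78°. The angle O6-Rh5-C4 measures 100° at the top. Only this one step of the cycle was calculated.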